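`C1CC1C[S@@H+:6][SiH2-:4]`

Two bonds go on the board: S6-H6 has to break and Si4-H6 has to form, in `C1CC1C[S@@H+:6][SiH2-:4]>>C1CC1C[S:6][SiH3:4]`. Let us read the left side. S6 carries the formal plus charge, Si4 carries the formal minus charge, and H6 is bonded to S6. S6 is also bonded to a methylene carbon. That carbon bears a ring of three carbons, and the ring is drawn alike on both sides. On the right side, the former H6 is bonded to Si4, S6 and Si4 remain bonded to each other, and both formal charges are gone.

As drawn, from left to right, this step is a shift of a hydrogen from sulfur to silicon in the Lewis adduct of a silylene with a single thiol molecule, the second half of the insertion into the S-H bond, computed in the gas phase.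

So we have one hydrogen to move between two neighbouring atoms, and we ask what that costs. How high is the saddle point? From which starting point do we count it? How far does the number move when we keep the structures and change the method, and how far when we change the surroundings?

We fix the convention now. Unless something else is named, barriers are counted from the reactant at its lowest located minimum and given in electronic energy, in the gas phase, at ωB97M-V/def2-TZVP//B3LYP-D3(BJ)/def2-SVP.

The saddle point between the two structures presents a 19.9 kcal/mol barrier in electronic energy above the reactant at its lowest located minimum at ωB97M-V/def2-TZVP//B3LYP-D3(BJ)/def2-SVP in the gas phase.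

Now we look at the starting point. The minimum at the reactant end of the path is a starting point of its own, and from it we count an 18.9 kcal/mol barrier in electronic energy above the minimum at the reactant end of the path at ωB97M-V/def2-TZVP//B3LYP-D3(BJ)/def2-SVP in the gas phase.

Next we hold the structures still and change only the method behind the energy. One set of structures, the saddle point and the minima on both sides as optimised at B3LYP-D3(BJ)/def2-SVP, gives a barrier in electronic energy above the reactant at its lowest located minimum in the gas phase of 16.5 kcal/mol at B3LYP-D3(BJ)/def2-SVP, 18.0 kcal/mol at B3LYP/6-31G(d), 18.9 kcal/mol at B3LYP-D3(BJ)/6-31G(d), 17.8 kcal/mol at ωB97X-D/def2-SVP and 19.9 kcal/mol at ωB97M-V/def2-TZVP. We now take the entries one at a time. Going from B3LYP-D3(BJ)/def2-SVP to B3LYP/6-31G(d)//B3LYP-D3(BJ)/def2-SVP, in electronic energy in the gas phase, raises the barrier, counted from the reactant at its lowest located minimum, by 1.5 kcal/mol. In the same way, going from B3LYP-D3(BJ)/def2-SVP to B3LYP-D3(BJ)/6-31G(d)//B3LYP-D3(BJ)/def2-SVP, in electronic energy in the gas phase, raises the barrier, counted from the reactant at its lowest located minimum, by 2.4 kcal/mol. Then, going from B3LYP-D3(BJ)/def2-SVP to ωB97X-D/def2-SVP//B3LYP-D3(BJ)/def2-SVP, in electronic energy in the gas phase, raises the barrier, counted from the reactant at its lowest located minimum, by 1.3 kcal/mol.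

Last we change the surroundings, and we write the results one under the other. The barrier, counted from the reactant at its lowest located minimum, rises by 4.4 kcal/mol on the way from the gas phase into a conductor-like polarizable continuum model of acetonitrile, at B3LYP-D3(BJ)/def2-SVP, in electronic energy. Beside it, the barrier, counted from the reactant at its lowest located minimum, rises by 4.1 kcal/mol on the way from the gas phase into the SMD (solvation model based on density) continuum model of acetonitrile, at B3LYP-D3(BJ)/def2-SVP, in electronic energy. On the next line, the barrier, counted from the reactant at its lowest located minimum, rises by 2.3 kcal/mol on the way from the gas phase into a conductor-like polarizable continuum model of toluene, at B3LYP-D3(BJ)/def2-SVP, in electronic energy. And on the line below, the barrier, counted from the reactant at its lowest located minimum, rises by 1.7 kcal/mol on the way from the gas phase into the SMD (solvation model based on density) continuum model of toluene, at B3LYP-D3(BJ)/def2-SVP, in electronic energy.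

That brings us to the right side of the board. The step shows a -42.9 kcal/mol reaction energy in electronic energy between the minima at the two ends of the path at B3LYP-D3(BJ)/def2-SVP in the gas phase. It shows a -44.5 kcal/mol reaction energy in electronic energy between the minima at the two ends of the path at ωB97M-V/def2-TZVP//B3LYP-D3(BJ)/def2-SVP in the gas phase.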